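`C[N:3]=[C:7]=[N:1]c1ccc(C#N)cc1.[O:6]=[CH:9][OH:4]`

The bonds to make are N1-H4 and C7-O6, and the bond to break is O4-H4, in this reaction as drawn: `C[N:3]=[C:7]=[N:1]c1ccc(C#N)cc1.[O:6]=[CH:9][OH:4]>>C/[N:3]=[C:7](/[NH:1]c1ccc(C#N)cc1)[O:6][CH:9]=[O:4]`. As drawn, from left to right, this step is an addition of a carboxylic acid to a carbodiimide over a ring of six, giving the O-acylisourea. Take the two partners in turn. On the left, C7 is the carbon between the two nitrogens of the carbodiimide, with a double bond to N3, which carries a methyl group, and a double bond to N1, which carries a benzene ring bearing a cyano group. The other partner is `[O:6]=[CH:9][OH:4]`: C9 carries one hydrogen, a double bond to O6 and a single bond to O4, and O4 holds H4.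

Now read the right-hand side. H4 has moved from O4 to N1, and O6 has picked up C7 as a new neighbour, so the acid is tied to the carbodiimide carbon through O6. C9-O4 rises to a double bond, O6-C9 drops to a single bond and N1-C7 drops to a single bond. The carbonyl oxygen of the starting acid ends up as the link to C7, and the hydroxyl oxygen O4 ends up as the new carbonyl oxygen.

What has to be settled is plain enough: how high the climb is, where its top lies, and how the bonds share out the work. A word on what follows: unless something else is named, an energy here is an electronic energy at B3LYP-D3(BJ)/def2-SVP in the gas phase and a barrier is counted from the complex of the two partners. For the bonds, the bond orders are of Wiberg's kind, in the IAO basis and the charges are IAO charges.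

H4, O4, N1, C7 and O6 are the atoms to watch along the path. Once 24% of the stretch of the path in which the bonds change lies behind, the electronic energy at B3LYP-D3(BJ)/def2-SVP in the gas phase has come to 8.6 kcal/mol above the complex of the two partners; N1-H4 measures 1.56 Å (bond order 0.20), C7-O6 measures 2.28 Å (0.08), O4-H4 measures 1.02 Å (0.65).

Where does the transition state lie? 48% of the stretch of the path in which the bonds change lies before the transition state. How high is it? The calculation gives a barrier that comes to 15.4 kcal/mol in electronic energy above the complex of the two partners at B3LYP-D3(BJ)/def2-SVP in the gas phase. Beside that stands a barrier that comes to 17.3 kcal/mol in electronic energy above the complex of the two partners at ωB97M-V/def2-TZVP//B3LYP-D3(BJ)/def2-SVP in the gas phase.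

Do the bonds change together or one after the other? Along the path O4-H4 and N1-H4 change together. At H4, N1-H4 reaches half of its change at 47% of the stretch of the path in which the bonds change, and O4-H4 reaches half of its change at 47% of that stretch. What about C7-O6, the bond from the acid to the carbodiimide carbon? At the transition state, C7-O6 is less advanced than N1-H4, and C7-O6 reaches half of its change at 63% of the stretch of the path in which the bonds change. How far have the three bonds got at the transition state? The three forming and breaking bonds have made 45% of their change in bond order at the transition state, on average: by that measure (under 40% early, over 60% late) it is central; where it lies on the way, in per cent of the stretch, is another measure. As for the route, along the path the bonds change in one stage.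

Now go back to C7-O6 and O4-H4. Once 95% of the stretch of the path in which the bonds change lies behind, the electronic energy at B3LYP-D3(BJ)/def2-SVP in the gas phase has come to 0.0 kcal/mol above the complex of the two partners; N1-H4 measures 1.02 Å (bond order 0.79), C7-O6 measures 1.52 Å (0.81), O4-H4 measures 1.67 Å (0.10). The path goes on beyond the point at 95% of that stretch: the energy there is still 5.4 kcal/mol above the minimum at the product end of the path. The step has a reaction energy of -5.4 kcal/mol in electronic energy between the minima at the two ends of the path at B3LYP-D3(BJ)/def2-SVP in the gas phase.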